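Start with what the drawing shows. The reactant `[CH2:4]=[C:7](OC)[O:8][CH2:3]/[CH:5]=[CH:9]/c1ccco1` carries a methoxy group on C7, and C7 is also joined to the methylene end C4 and to O8. O8 is tied to the methylene carbon C3, which leads on to C5 and C9. C9 bears a furan ring. In the labelled form, `CO[C:7](=[CH2:4])[O:8][CH2:3]/[CH:5]=[CH:9]/c1ccco1>>CO[C:7]([CH2:4][C@H:9](c1ccco1)[CH:5]=[CH2:3])=[O:8]`, the atoms C4, C7, O8, C3, C5 and C9 make up a ring of six atoms at the transition state, and its shape is a boat. C4-C9 forms. O8-C3 breaks. C7-O8 rises to a double bond, as does C3-C5, while C4-C7 drops to a single bond and so does C5-C9. The product `[CH2:3]=[CH:5][C@H:9]([CH2:4][C:7](=[O:8])OC)c1ccco1` is a methyl ester with a vinyl group and the furan ring on C9.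

How high would the climb be, judged from the structures alone? The forecaster reasoned that the methoxy group on C7 makes C4 a good nucleophilic end and steadies the growing carbonyl group. It thought that the furan ring would stabilise positive character building at C9. The forecaster argued that the boat shape should cost extra over a chair through eclipsing, and that the furan ring would add to this cost. For the reaction energy, the forecaster expected a strong release, reasoning that a carbon-oxygen single bond and an enol ether double bond are traded for a carbon-carbon single bond and a carbonyl group. It thought that the lost conjugation between alkene and furan would be partly made good by the ester and the new vinyl group.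

Now to the numbers, and a convention for them: the level is ωB97M-V/def2-TZVP//B3LYP-D3(BJ)/def2-SVP in the gas phase and the energies are given in electronic energy, unless something else is named; a barrier is counted from the reactant at its lowest located minimum. For the boat saddle point the calculation finds a barrier in electronic energy above the reactant at its lowest located minimum at ωB97M-V/def2-TZVP//B3LYP-D3(BJ)/def2-SVP in the gas phase that comes to 27.5 kcal/mol. On the height of the climb, the blind forecast of 30.0 kcal/mol for the barrier in electronic energy above the reactant at its lowest located minimum at ωB97M-V/def2-TZVP//B3LYP-D3(BJ)/def2-SVP in the gas phase was 2.5 kcal/mol too high. Across the whole step there is a -30.7 kcal/mol reaction energy in electronic energy between the separate, relaxed molecules of the two sides at ωB97M-V/def2-TZVP//B3LYP-D3(BJ)/def2-SVP in the gas phase. The blind forecast of -20.0 kcal/mol for the reaction energy in electronic energy between the separate, relaxed molecules of the two sides at ωB97M-V/def2-TZVP//B3LYP-D3(BJ)/def2-SVP in the gas phase was 10.7 kcal/mol too high.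

That same saddle point can be quoted in other kinds of energy. With the vibrations counted at their lowest level, going from electronic energy to electronic energy with zero-point energy at B3LYP-D3(BJ)/def2-SVP in the gas phase lowers the barrier, counted from the reactant at its lowest located minimum, by 1.9 kcal/mol. The thermal terms come next, and the result is a barrier in enthalpy above the reactant at its lowest located minimum at ωB97M-V/def2-TZVP//B3LYP-D3(BJ)/def2-SVP in the gas phase that comes to 25.6 kcal/mol. For the free energy, going from electronic energy to free energy (harmonic, 1 atm) at B3LYP-D3(BJ)/def2-SVP in the gas phase lowers the barrier, counted from the reactant at its lowest located minimum, by 1.5 kcal/mol. With the softest vibrations handled differently, the optimised structures yield a barrier in free energy (low modes after Grimme, 1 atm) above the reactant at its lowest located minimum at ωB97M-V/def2-TZVP//B3LYP-D3(BJ)/def2-SVP in the gas phase that comes to 25.9 kcal/mol. The standard state of a free energy for dissolved species fixes every species at one agreed concentration, in place of one agreed pressure. On that footing the step has a barrier in free energy (harmonic, 1 M) above the reactant at its lowest located minimum at ωB97M-V/def2-TZVP//B3LYP-D3(BJ)/def2-SVP in the gas phase that comes to 26.0 kcal/mol.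

The starting point of the count is the remaining choice. Following the path back from the saddle point leads to a minimum of its own, and from there one has a barrier in electronic energy above the minimum at the reactant end of the path at ωB97M-V/def2-TZVP//B3LYP-D3(BJ)/def2-SVP in the gas phase that comes to 24.1 kcal/mol.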